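`COC[C:2]1=[C:4](C(C)(C)C)[O:10][C:9](=[O:6])[C:1]1=[O:5]`

Two bonds have to break: O10-C9 and C9-C1. No bond forms between atoms that were apart. C9 leaves the ring with O6 as carbon monoxide, `[C-:9]#[O+:6]`. In the remaining fragment, O10-C4 gains double-bond character, C2-C4 drops to a single bond and C1-C2 rises to a double bond.

Which two molecules are set against each other? One is `COC[C:2]1=[C:4](C(C)(C)C)[O:10][C:9](=[O:6])[C:1]1=[O:5]`, with a methoxymethyl group on C2. The other is `CC(C)(C)[C:4]1=[C:2](c2ccco2)[C:1](=[O:5])[C:9](=[O:6])[O:10]1`, with a 2-furyl group on C2. Both carry a tert-butyl group on C4, and the ring atoms are the same in both.

Where does the change sit relative to the reacting atoms? No bond at C2 breaks as drawn; C1-C2 and C2-C4 are the bonds there that change. C2 is bonded to C1, and C1 is one end of C9-C1. Neither O10 nor C9 is bonded to C2.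

What does this change do to the barrier, and in which direction? Barriers are counted from the reactant at its lowest located minimum; unless something else is named they are given in electronic energy, in the gas phase, at ωB97M-V/def2-TZVP//B3LYP-D3(BJ)/def2-SVP. In the calculation, going from the 2-furyl member to the methoxymethyl member raises the barrier in electronic energy above the reactant at its lowest located minimum at ωB97M-V/def2-TZVP//B3LYP-D3(BJ)/def2-SVP in the gas phase by 2.4 kcal/mol, from 31.5 kcal/mol to 33.9 kcal/mol.

What do the breaking bonds look like at each transition state? By bond order is meant the Wiberg bond order in the IAO basis, at B3LYP-D3(BJ)/def2-SVP. The bond to ask about is C9-C1, whose end C1 is bonded to C2; then comes O10-C9, the other bond at C9. Set side by side, the two members are about the same in the O10-C9 distance, the C9-C1 distance, the share of its change in bond order that O10-C9 has made and the share of its change in bond order that C9-C1 has made, all at the transition state.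

Where on the path from reactant to products does the saddle point stand? In the calculation, the transition state is late in both members.

Where does the step end, once the ring has opened and carbon monoxide has left? For the end of the step, the reaction energy in electronic energy between the separate, relaxed molecules of the two sides at ωB97M-V/def2-TZVP//B3LYP-D3(BJ)/def2-SVP in the gas phase for the 2-furyl member, 16.0 kcal/mol, and that for the methoxymethyl member, 15.6 kcal/mol, are about the same.

One pair of barriers remains, from the method used for the geometries, where the barrier in electronic energy above the reactant at its lowest located minimum at B3LYP-D3(BJ)/def2-SVP in the gas phase for the 2-furyl member, 34.8 kcal/mol, and that for the methoxymethyl member, 34.4 kcal/mol, are about the same.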